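What changes in the loss of carbon dioxide from this four-membered ring when its 3-furyl group is swapped for a trifluoromethoxy group?

Start with the bonds that have to be made and broken, as labelled in `O=[C:8]1[CH2:9]/[C:5](=C/c2ccoc2)[O:7]1>>O=[C:8]=[O:7].C(c1ccoc1)=[C:5]=[CH2:9]`. C9-C8 breaks and O7-C5 breaks. C9-C5 rises to a double bond, and C8-O7 rises to a double bond. No bond forms between atoms that were unbonded: the two remaining changes are in bonds already there. C8 and O7 leave as carbon dioxide, and C5 ends between two double bonds.

Now set the two reactants side by side, `O=[C:8]1[CH2:9]/[C:5](=C/c2ccoc2)[O:7]1` and `O=[C:8]1[CH2:9]/[C:5](=C/OC(F)(F)F)[O:7]1`. Both hold the same ring, and both have a carbon outside the ring double-bonded to C5. The one change is the group on that outer carbon. It stands on no atom of the ring, and it is one atom removed from C5, the ring carbon that parts from O7.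

Two questions are open. What does the swap do to the barrier? And what differs at the transition state, bond by bond?

Barriers are counted from the reactant at its lowest located minimum; unless something else is named they are given in electronic energy, in the gas phase, at ωB97M-V/def2-TZVP//B3LYP-D3(BJ)/def2-SVP. In the calculation, from the trifluoromethoxy member to the 3-furyl member the barrier in electronic energy above the reactant at its lowest located minimum at ωB97M-V/def2-TZVP//B3LYP-D3(BJ)/def2-SVP in the gas phase goes down by 7.6 kcal/mol, from 58.8 kcal/mol to 51.2 kcal/mol.

A word on terms before we look at each transition state: by bond order is meant the Wiberg bond order in the IAO basis, by charge the IAO charge, at B3LYP-D3(BJ)/def2-SVP.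

The outer carbon is bonded to C5, and the breaking bond at C5 is O7-C5. The other breaking bond is C9-C8. Which of the two has come further in each member? At the transition state of the 3-furyl member, O7-C5 is further along than C9-C8, and O7-C5 is further along than C9-C8 at the transition state of the trifluoromethoxy member.

Now the step as a whole, seen from both members. The transition state is late in both members, and the two members are about the same in the mean share of their change in bond order that the two breaking bonds have made and the charge on C9, all at the transition state.

What remains is what differs. How evenly do the bonds change in each member? The synchronicity at the transition state of the 3-furyl member, 0.68, is smaller than that at the transition state of the trifluoromethoxy member, 0.82. And where does each step end, once the two molecules have separated? The reaction energy in electronic energy between the separate, relaxed molecules of the two sides at ωB97M-V/def2-TZVP//B3LYP-D3(BJ)/def2-SVP in the gas phase for the trifluoromethoxy member, 0.4 kcal/mol, is lower than that for the 3-furyl member, 1.8 kcal/mol.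

Back at the transition state, look at the two ends of O7-C5, beginning with O7. The charge on O7 at the transition state of the 3-furyl member, -0.53 e, is more negative than that at the transition state of the trifluoromethoxy member, -0.47 e. At the other end of that bond, the charge on C5 at the transition state of the 3-furyl member, 0.22 e, is more positive than that at the transition state of the trifluoromethoxy member, 0.17 e.

Does the barrier go along with the charge on C5?

In this pair the lower barrier in electronic energy above the reactant at its lowest located minimum at ωB97M-V/def2-TZVP//B3LYP-D3(BJ)/def2-SVP in the gas phase goes with the more positive charge on C5 at the transition state.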